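The starting material `C[NH:5]c1[n:2][nH:8][cH:1][cH:7]1` is a five-membered ring holding two neighbouring nitrogens, N2 and N8. N8 carries a hydrogen and is bonded to C1, which is bonded in turn to C7; each of these two carbons carries one hydrogen. The ring carbon next to N2 bears a methylamino group, and its nitrogen is N5, with one methyl group and one hydrogen of its own. N5 and N2 are thus both attached to the same ring carbon while having no bond to each other.

The product `C[NH+:5]1C(=[CH:7][CH:1]=[NH:8])[N-:2]1` is drawn quite differently. N5-N2 forms, so a three-membered ring closes from N5, N2 and the carbon that both were already attached to. N2-N8 breaks, and with it the five-membered ring opens. N8 ends up as the nitrogen at the end of a chain, and N8-C1 rises to a double bond. C1-C7 drops to a single bond, and C7 is now joined by a double bond to the carbon of the small ring, whose bond to N2 drops to a single bond. The drawing also places formal charges: plus on N5, which has four bonds, and minus on N2.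

All structures along this step, the saddle point and the minima on either side of it, were optimised at B3LYP-D3(BJ)/def2-SVP, and the other two levels were applied as single points on them. How high is the climb for trading a five-membered ring for a three-membered one with separated charges? And what does each level make of it? A word on conventions comes before any energy: the level is B3LYP-D3(BJ)/def2-SVP in the gas phase and the energies are given in electronic energy, unless something else is named; a barrier is counted from the minimum at the reactant end of the path.

For the climb itself, on the geometries optimised at B3LYP-D3(BJ)/def2-SVP, the saddle point's and those of the minima on both sides, the barrier in electronic energy above the minimum at the reactant end of the path in the gas phase comes to 82.6 kcal/mol at B3LYP-D3(BJ)/def2-SVP, 83.7 kcal/mol at M06-2X/def2-TZVP and 82.2 kcal/mol at ωB97M-V/def2-TZVP.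

The energy of the product side is a separate question. The geometry's own level shows a reaction energy of 76.0 kcal/mol in electronic energy between the minima at the two ends of the path at B3LYP-D3(BJ)/def2-SVP in the gas phase. Next comes a reaction energy of 72.1 kcal/mol in electronic energy between the minima at the two ends of the path at M06-2X/def2-TZVP//B3LYP-D3(BJ)/def2-SVP in the gas phase. The third value is a reaction energy of 73.2 kcal/mol in electronic energy between the minima at the two ends of the path at ωB97M-V/def2-TZVP//B3LYP-D3(BJ)/def2-SVP in the gas phase.

What remains is the shift in the barrier against the level of the geometry: set against B3LYP-D3(BJ)/def2-SVP, ωB97M-V/def2-TZVP//B3LYP-D3(BJ)/def2-SVP moves the barrier, counted from the minimum at the reactant end of the path, by 0.4 kcal/mol, which counts as about the same, both in electronic energy in the gas phase.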